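A methyl group sits on each of three reacting atoms in `C[C:5]#[N+:6][O-:8].C/[CH:2]=[N:3]/C>>C[C:5]1=[N:6][O:8][C@@H:2](C)[N:3]1C`: on C5, on C2 and on N3. As drawn, from left to right, this step is a 1,3-dipolar cycloaddition of a nitrile oxide to an imine.

In `C[C:5]#[N+:6][O-:8]` the chain runs from the methyl group through C5 to N6 and on to O8. C5 and N6 are joined by a triple bond, N6 bears a formal positive charge and O8 a formal negative charge. Beyond its methyl group, C5 is bonded to N6 alone. In `C/[CH:2]=[N:3]/C` a double bond joins C2 to N3. C2 bears a methyl group and one hydrogen, and N3 bears a methyl group.

Two new bonds join the molecules, each between a terminal atom of the three-atom unit C5, N6, O8 and one atom of the double bond. C5-N3 forms, and O8-C2 forms. C5-N6 drops from a triple to a double bond, and N3-C2 drops to a single bond. N6-O8 is drawn as a single bond on both sides of the arrow. At the saddle point the reacting atoms C5, N6, O8, C2 and N3 form a ring of five atoms.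

What is new in the product `C[C:5]1=[N:6][O:8][C@@H:2](C)[N:3]1C` is a five-membered ring closed by the two new bonds, and the formal charges of N6 and O8 are gone from the drawing. N3 now bears C5, C2 and its methyl group. C2 now bears O8, N3, its methyl group and its hydrogen, and it is drawn as a stereocentre of one configuration.

Both barriers are electronic energies in the gas phase, counted from the separated molecules, on geometries from B3LYP-D3(BJ)/def2-SVP. -2.4 kcal/mol: by so much this step's barrier moves from M06-2X/def2-TZVP, 13.8 kcal/mol, to ωB97M-V/def2-TZVP, 11.4 kcal/mol. The 50 steps of its class computed alike show -2.6 kcal/mol in the median for that change, eight of ten between -3.4 kcal/mol and -1.6 kcal/mol: this step lies inside that span. Add the class's median to a barrier at M06-2X/def2-TZVP: in eight of ten or more of these steps the sum lay within 1.0 kcal/mol of the barrier at ωB97M-V/def2-TZVP; on a next step of the class allow for as much. This step's own sum, 11.2 kcal/mol, misses its barrier at ωB97M-V/def2-TZVP by 0.2 kcal/mol: within the allowance; with nothing added the two barriers lie 2.4 kcal/mol apart; this step is one of the 50 steps counted.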